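The forecaster saw the structures, the bonds that change, the level, the medium and the question. It saw no number of the calculation. I start from the same place: `CO/[CH:7]=[CH:5]/[CH2:2][B:8]1OCCO1>>CO[C@@H:7]([CH:5]=[CH2:2])[B:8]1OCCO1`.

The step drawn here, read from left to right, is a 1,3-borotropic shift of an allylboron compound.

I read the drawing. Boron sits on the methylene end, C2. The methoxy group sits on C7, at the far end of the double bond. B8 carries two ring oxygens. B8-C7 forms and B8-C2 breaks. C5-C7 drops to a single bond, and C2-C5 rises to a double bond.

Now I follow the forecaster's road. The forecaster pictured the empty orbital on B8 bridging C2 and C7 in one concerted migration. The forecaster argued that the two ring oxygens would donate strongly into that orbital. It reasoned that boron would then bind the allyl pi system only weakly. The cost of stretching B8-C2 and disrupting the pi bond of C5-C7 should be only partly recovered. The methoxy group on C7 should help, since its lone pair would stabilise partial positive charge on the allyl fragment. Against that, the forecaster reasoned that the reactant would give up its enol-ether conjugation. The forecaster judged the barrier from the balance of these effects.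

Then the geometry. The forecaster expected both partial bonds at the saddle point to be longer than a normal boron-carbon single bond. It expected a roughly symmetric pair. B8-C2 should be the longer of the two because the methoxy group should pull boron toward C7. The forecaster concluded that the transition state would be central.

I turn to the calculation now. Unless something else is named, an energy here is an electronic energy at ωB97M-V/def2-TZVP on geometries from B3LYP-D3(BJ)/def2-SVP in the gas phase, and a barrier is counted from the reactant at its lowest located minimum. I fix the two ends of the step with an 8.1 kcal/mol reaction energy in electronic energy between the separate, relaxed molecules of the two sides at ωB97M-V/def2-TZVP//B3LYP-D3(BJ)/def2-SVP in the gas phase. The climb is what I want next. The calculation gives a 48.8 kcal/mol barrier in electronic energy above the reactant at its lowest located minimum at ωB97M-V/def2-TZVP//B3LYP-D3(BJ)/def2-SVP in the gas phase. The blind forecast of 30.0 kcal/mol for the barrier in electronic energy above the reactant at its lowest located minimum at ωB97M-V/def2-TZVP//B3LYP-D3(BJ)/def2-SVP in the gas phase came out 18.8 kcal/mol too low.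

The energy is settled, so I go to the geometry. I take the breaking bond. It begins with B8-C2 measuring 1.57 Å at the reactant end of the path. Next comes B8-C2 measuring 1.93 Å at the transition state. The forecast of 2.22 Å for B8-C2 came out 0.29 Å too long.

Now the forming bond. It ends up with B8-C7 measuring 1.59 Å at the product end of the path. Back along the path I meet B8-C7 measuring 1.78 Å at the transition state. The forecast of 2.18 Å for B8-C7 came out 0.40 Å too long. Side by side, B8-C2 at the transition state, 1.93 Å, is longer than B8-C7, 1.78 Å.

The last question is the look of the transition state. The charges are IAO charges and the bond orders are of Wiberg's kind, in the IAO basis, at B3LYP-D3(BJ)/def2-SVP. The two bonds to boron show a B8-C7 bond order of 0.55 at the transition state and a B8-C2 bond order of 0.45. The carbon frame shows a C2-C5 bond order of 1.30 and a C5-C7 bond order of 1.18. I put these on a common scale. B8-C7 stands at 57% of its change in bond order, and B8-C2 stands at 53% of its change in bond order. On average the two forming and breaking bonds stand at 55% of their change in bond order. The optimised structure has a synchronicity of 0.96 at the transition state. At the transition state, B8-C7 and B8-C2 are about equally far along. The path has a single stage. The blind forecast that the transition state would be central holds: the transition state is central.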